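Here is what we have on the board: `C[C:10]1=[CH:1][CH2:9][CH2:5][CH:6]=[C:11]1F.CN1C(=O)[CH:3]=[CH:7]C1=O>>C[c:10]1[cH:1][cH:9][cH:5][cH:6][c:11]1F.CN1C(=O)[CH2:3][CH2:7]C1=O`. Let us read the left-hand side slowly. One molecule is a six-membered ring with two neighbouring methylene carbons, C9 and C5. C9 carries H9 and C5 carries H5. Next to C9 we find C1, doubly bonded to C10, and C10 bears the methyl group. Next to C5 we find C6, doubly bonded to C11, and C11 bears the fluorine. C10 and C11 are neighbours in the ring, so the methyl group and the fluorine stand on adjacent ring carbons. The other molecule is a five-membered ring in which C3 and C7 are joined by a double bond. Each of these two carbons has a carbonyl carbon as its neighbour, and the two carbonyl carbons are linked through a nitrogen that carries a methyl group.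

The step drawn here, read from left to right, is a transfer of two hydrogens from a dihydroarene to an alkene, drawn as one step.

Reading across the arrow, H9 leaves C9 for C3 and H5 leaves C5 for C7. Two bonds break, H9-C9 and C5-H5, and two bonds form, H9-C3 and H5-C7. C3-C7 drops to a single bond. On the right-hand side, C9 and C5 each hold a single hydrogen, and the five-membered ring has two methylene carbons, C3 and C7.

From here on we go along the path, and unless something else is named, an energy here is an electronic energy at B3LYP-D3(BJ)/def2-SVP in the gas phase and a barrier is counted from the complex of the two partners. Likewise, the bond orders are of Wiberg's kind, in the IAO basis and the charges are IAO charges. We look at the four bonds around H9 and H5. 25% of the way along the stretch of the path in which the bonds change, the electronic energy at B3LYP-D3(BJ)/def2-SVP in the gas phase lies 17.6 kcal/mol above the complex of the two partners; H9-C3 measures 1.75 Å (bond order 0.10), H5-C7 measures 1.79 Å (0.10), H9-C9 measures 1.12 Å (0.81), C5-H5 measures 1.12 Å (0.82).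

Where on the path does the transition state lie? The transition state comes at 49% of the stretch of the path in which the bonds change, and judged by how far the bond changes have come, the transition state is early. How high does it stand? The calculation arrives at a barrier that comes to 25.8 kcal/mol in electronic energy above the complex of the two partners at B3LYP-D3(BJ)/def2-SVP in the gas phase. Right beside it stands a barrier that comes to 34.2 kcal/mol in electronic energy above the complex of the two partners at ωB97M-V/def2-TZVP//B3LYP-D3(BJ)/def2-SVP in the gas phase.

Do H9-C3 and H5-C7 change together or one after the other? Along the path H9-C3 and H5-C7 change together. And the two bonds that break, H9-C9 and C5-H5? Along the path H9-C9 and C5-H5 change together. At the transition state, which of H9-C3 and H5-C7 has come further? At the transition state, H9-C3 and H5-C7 are about equally far along. And which of H9-C9 and C5-H5? At the transition state, H9-C9 and C5-H5 are about equally far along. Seen as a whole, the path runs in one stage.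

We turn to C3 and C7 again, and to C9 and C5, with H9 and H5 in view. 98% of the way along the stretch of the path in which the bonds change, the electronic energy at B3LYP-D3(BJ)/def2-SVP in the gas phase lies 22.7 kcal/mol below the complex of the two partners; H9-C3 measures 1.09 Å (bond order 0.88), H5-C7 measures 1.09 Å (0.88), H9-C9 measures 1.89 Å (0.05), C5-H5 measures 1.90 Å (0.04). At 98% of that stretch the path is not yet at its end: the energy there lies 19.6 kcal/mol above the minimum at the product end of the path. Over the whole step, the calculation gives a reaction energy that comes to -42.3 kcal/mol in electronic energy between the minima at the two ends of the path at B3LYP-D3(BJ)/def2-SVP in the gas phase.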